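`CC(C)(C)[C:2](=[CH2:3])[CH2:5][N+:9](C)(C)[O-:1]>>CC(C)(C)[C:2]([CH2:3][O:1][N:9](C)C)=[CH2:5]`

`CCOC(=O)[C:2](=[CH2:3])[CH2:5][N+:9](C)(C)[O-:1]>>CCOC(=O)[C:2]([CH2:3][O:1][N:9](C)C)=[CH2:5]`

Read from left to right, both reactions drawn here are of one class: each is a [2,3]-Meisenheimer rearrangement of an allylic amine oxide.

One group on C2 is swapped: the tert-butyl member carries a tert-butyl group there, and the ethoxycarbonyl member carries an ethyl ester group, joined through its carbonyl carbon. Everything else in the two starting molecules is drawn alike. Each is an amine oxide: N9 bears two methyl groups and a positive formal charge, O1 bears a negative formal charge, and N9 is joined through the methylene carbon C5 to C2. C2 has a double bond to the terminal methylene carbon C3, so C3, C2 and C5 make up the allyl unit on nitrogen. In both reactions the same changes are drawn. C3-O1 forms and C5-N9 breaks. C2-C3 drops to a single bond, and C2-C5 rises to a double bond. The changed group sits on C2, the middle carbon of the allyl unit. C2 keeps the same three neighbours and stands next to both C3, which gains oxygen, and C5, which loses nitrogen. Each product is neutral: O1 links C3 to N9, N9 still carries its two methyl groups, C5 is now the terminal methylene, and the tert-butyl or ester group stays on C2.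

No lower barrier is named where the two lie within 1.0 kcal/mol; either member's barrier starts from the reactant at its lowest located minimum; the energies at both levels rest on the geometries optimised at B3LYP-D3(BJ)/def2-SVP; the barriers are given in electronic energy, in the gas phase.

For the tert-butyl member the barrier at B3LYP/def2-SVP is 14.3 kcal/mol, for the ethoxycarbonyl member it is 9.7 kcal/mol; the ethoxycarbonyl member's is the lower by 4.6 kcal/mol.

At B3LYP-D3(BJ)/def2-SVP the calculation gives 14.3 kcal/mol for the tert-butyl member and 9.7 kcal/mol for the ethoxycarbonyl member, a gap of 4.6 kcal/mol with the ethoxycarbonyl member as the lower.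

With the change of level the tert-butyl member's barrier moves by 0.0 kcal/mol and the ethoxycarbonyl member's by 0.0 kcal/mol; the gap, the ethoxycarbonyl member's barrier less the tert-butyl member's, stays at -4.6 kcal/mol: unchanged to the tenth.

Over 40 counted pairs, made of 31 reactions of this class, the sizes of the moves have these medians: 0.9 kcal/mol for a barrier, 0.3 kcal/mol for a gap; for eight of ten gaps the move is 0.5 kcal/mol or less; of the 22 pairs whose gap is called at B3LYP/def2-SVP, the order at B3LYP-D3(BJ)/def2-SVP is the same in 17, the reverse in none and too close to call in 5; this pair is among those counted.

With a further pair of the class in view, what the gap is at B3LYP/def2-SVP serves as the estimate at B3LYP-D3(BJ)/def2-SVP, and eight of ten stay within 0.5 kcal/mol of that; the barriers themselves move at least twice as far: 0.9 kcal/mol in the median against 0.3 kcal/mol; what is counted is what the change of level does to a pair's gap, not the error of either level.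

With 0.0 kcal/mol, the move of this pair's gap lies within the allowance of 0.5 kcal/mol; the ethoxycarbonyl member has the lower barrier at B3LYP/def2-SVP and at B3LYP-D3(BJ)/def2-SVP alike: the order holds.

How often such an estimate holds was counted on some computed cases of the class; for further cases it may hold less often.

On the same geometries the more reliable ωB97M-V/def2-TZVP gives barriers of 23.9 kcal/mol for the tert-butyl member and 16.8 kcal/mol for the ethoxycarbonyl member.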